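The reaction `CC(=O)O/[C:8]([CH3:2])=[CH:1]/[CH:3]=[O:5]>>CC(=O)O[C:8](=[CH2:2])/[CH:1]=[CH:3]\[OH:5]` starts from a molecule in which C8 carries an ester oxygen and the methyl carbon C2 and is double-bonded to C1; C1 in turn carries C3, the carbon of the carbonyl group, with O5 as its oxygen. Comparing the two sides, H2-C2 breaks and the new bond H2-O5 forms, so the hydrogen passes from the methyl carbon to the carbonyl oxygen. Along the chain, C2-C8 rises to a double bond and C1-C3 rises to a double bond, while C8-C1 drops to a single bond and C3-O5 drops to a single bond.

The step drawn here, read from left to right, is a [1,5] sigmatropic shift of hydrogen from a methyl group, cis to the carbonyl group, to the oxygen of an enone or enal, giving a dienol.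

How high should the saddle point of this step stand? The forecaster reasoned, mistakenly, that the carbon-hydrogen bond of the methyl group was strong and unactivated; that bond is in fact allylic, and so activated. It reasoned that the migrating hydrogen would be bonded in part to both ends in a fairly tight ring. The forecaster expected the ester oxygen to donate electron density into the chain and to lower the barrier a little. The forecaster judged the carbonyl oxygen to be a good acceptor of the hydrogen.

The end of the step invited a second estimate. The forecaster reasoned that turning a carbonyl group into an enol would cost energy. It reasoned that the extended conjugation of the new diene should win back part of that cost. The methylene on C8 was expected to stay conjugated with the ester oxygen. The forecaster concluded that the step should end uphill.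

For the numbers that follow, unless the sentence names something else, read every energy as electronic energy at ωB97M-V/def2-TZVP on geometries from B3LYP-D3(BJ)/def2-SVP in the gas phase and every barrier as measured from the reactant at its lowest located minimum. The calculation arrives at a barrier that comes to 29.5 kcal/mol above the reactant at its lowest located minimum, in electronic energy at ωB97M-V/def2-TZVP//B3LYP-D3(BJ)/def2-SVP in the gas phase. On the height of the saddle point, the blind forecast of 37.0 kcal/mol for the barrier in electronic energy above the reactant at its lowest located minimum at ωB97M-V/def2-TZVP//B3LYP-D3(BJ)/def2-SVP in the gas phase came out 7.5 kcal/mol too high.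

That figure depends on where the count begins. A second zero lies on the path itself, which offers a barrier that comes to 29.0 kcal/mol above the minimum at the reactant end of the path, in electronic energy at ωB97M-V/def2-TZVP//B3LYP-D3(BJ)/def2-SVP in the gas phase.

The level of theory is the next thing to vary. Across the four levels, with the saddle point and the minima on both sides kept as optimised at B3LYP-D3(BJ)/def2-SVP, the barrier in electronic energy above the reactant at its lowest located minimum in the gas phase comes to 27.2 kcal/mol at B3LYP-D3(BJ)/def2-SVP, 31.1 kcal/mol at B3LYP/6-31G(d), 30.2 kcal/mol at ωB97X-D/6-311+G(d,p) and 29.5 kcal/mol at ωB97M-V/def2-TZVP. Two of these levels can be set directly against the one used for the geometries. With B3LYP-D3(BJ)/def2-SVP as the reference, B3LYP/6-31G(d)//B3LYP-D3(BJ)/def2-SVP gives a barrier, counted from the reactant at its lowest located minimum, that is 3.9 kcal/mol higher, in electronic energy in the gas phase. In the same way, with B3LYP-D3(BJ)/def2-SVP as the reference, ωB97X-D/6-311+G(d,p)//B3LYP-D3(BJ)/def2-SVP gives a barrier, counted from the reactant at its lowest located minimum, that is 3.0 kcal/mol higher, in electronic energy in the gas phase.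

There remains the place where the step leads. The step ends with a reaction energy of 8.9 kcal/mol between the reactant and the product, each at its lowest located minimum, in electronic energy at ωB97M-V/def2-TZVP//B3LYP-D3(BJ)/def2-SVP in the gas phase. It also comes with a reaction energy of 9.1 kcal/mol between the minima at the two ends of the path, in electronic energy at ωB97M-V/def2-TZVP//B3LYP-D3(BJ)/def2-SVP in the gas phase. It further shows a reaction energy of 11.9 kcal/mol between the minima at the two ends of the path, in electronic energy at B3LYP-D3(BJ)/def2-SVP in the gas phase. The blind forecast of 7.0 kcal/mol for the reaction energy in electronic energy between the reactant and the product, each at its lowest located minimum at ωB97M-V/def2-TZVP//B3LYP-D3(BJ)/def2-SVP in the gas phase came out 1.9 kcal/mol too low, which counts as a hit.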